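Every bond and every ring persists on both sides of this step, and one drawing serves for start and end alike: `C(c1c[cH:3][c:10]([n:6]1[CH3:2])-[c:8]1[c:1](C([F:4])(F)F)cc(c[cH:7]1)NS(=O)(CC)=O)#N`. The neural network potential OrbMol v2 gave energies and coordinates. The molecule consists of a benzene ring and a pyrrole ring joined by the single bond C10-C8, with C8 on the benzene ring and C10 on the pyrrole ring. An ethylsulfonylamino group sits on the benzene ring opposite C8, and a cyano group sits on the pyrrole ring at the carbon bonded to N6. Both groups lie on the outer edges of their rings, away from the bond that carries the motion. What happens here is a turn around the bond linking two aromatic rings, through the flat form. Next to the axis, C1 bears a trifluoromethyl group, C7 bears a hydrogen, N6 bears a methyl group and C3 bears a hydrogen. The drawing leaves several matters open. Which atoms meet as the rings pass through a common plane? What angle separates the ring planes at each of the three points? How tight do the contacts between the neighbouring groups become, and does the joining bond or the angle at C8 give way? What does the passage cost, and do the end forms differ in energy? In the flat form N6 lines up with C7, and C3 with C1. The passage with N6 facing C1 was not computed. At the top of the barrier the angle between the two ring planes comes to 0°; it is about 85° in the starting form and about 80° in the final form. At the top of the barrier the dihedral angle N6-C10-C8-C1 comes to 180°. Where N6 passes C7, H2···H7 closes to 1.95 Å at the top of the barrier. At the top of the barrier, where C3 meets C1, H3···F4 is down to 2.16 Å. C10-C8 is 1.49 Å at the top of the barrier, against 1.48 Å in the starting form and 1.48 Å in the final form. At the top of the barrier the angle C10-C8-C7 comes to 120°; it is 119° in the starting form and 119° in the final form. The energies complete the account. Energies are gas-phase electronic energy, counted from the starting form. The passage requires a climb of 12.4 kcal/mol to the saddle point. The path was followed from one starting conformer. The end minus the start is 0.2 kcal/mol, too little to call one the lower. The potential was fitted to ωB97M-V in def2-TZVPD.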